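`CC[N+:4](=[CH2:2])[O-:7].C[C:5]([N+](=O)[O-])=[CH2:8]>>CC[N:4]1[CH2:2][CH2:8][C@:5](C)([N+](=O)[O-])[O:7]1`

`COC(=O)C[N+:4](=[CH2:2])[O-:7].C[C:5]([N+](=O)[O-])=[CH2:8]>>COC(=O)C[N:4]1[CH2:2][CH2:8][C@:5](C)([N+](=O)[O-])[O:7]1`

Each of the two reactions drawn here, read from left to right, is a 1,3-dipolar cycloaddition of a nitrone to an alkene.

Same in both the ethyl member and the (methoxycarbonyl)methyl member: the alkene and every atom that reacts. The alkene has a methylene end, C8, double-bonded to C5, and C5 carries a methyl group and a nitro group. The nitrone has a methylene carbon, C2, double-bonded to a positively charged N4, and N4 also holds the negatively charged O7. Two bonds form: C2-C8 and O7-C5. C2-N4 drops to a single bond, and C8-C5 drops to a single bond.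

The one change is the group on N4: an ethyl group in the ethyl member, and in the (methoxycarbonyl)methyl member a methylene carrying a methyl ester. This group sits directly on N4. N4 forms neither new bond; it stands between C2 and O7, and each of those two atoms forms one. The ester carbonyl is joined to N4 through one methylene.

Each product is a saturated ring of five atoms, running N4, C2, C8, C5, O7 and closing back on N4. The ring nitrogen N4 is neutral and keeps its group, and C5 keeps its methyl and nitro groups.

No structure is optimised anew for either level: the geometries are those of B3LYP-D3(BJ)/def2-SVP; the zero of both barriers is the separated molecules; the kind of energy and the medium stay the same throughout: electronic energy, in the gas phase; at 1.0 kcal/mol or less a gap counts as too close to call. At M06-2X/def2-TZVP the barrier is 6.0 kcal/mol for the ethyl member and 3.0 kcal/mol for the (methoxycarbonyl)methyl member, a gap of 3.0 kcal/mol with the (methoxycarbonyl)methyl member as the lower. At ωB97M-V/def2-TZVP the calculation gives 5.9 kcal/mol for the ethyl member and 3.0 kcal/mol for the (methoxycarbonyl)methyl member; the gap is 2.9 kcal/mol, and the lower barrier is the (methoxycarbonyl)methyl member's. The barriers move by -0.1 kcal/mol for the ethyl member and by 0.0 kcal/mol for the (methoxycarbonyl)methyl member between M06-2X/def2-TZVP and ωB97M-V/def2-TZVP; the gap, the (methoxycarbonyl)methyl member's barrier less the ethyl member's, goes from -3.0 kcal/mol to -2.9 kcal/mol: a move of 0.1 kcal/mol. Among 268 counted pairs that 330 reactions of the class form, 0.7 kcal/mol is the median size of a barrier's move and 0.2 kcal/mol that of a gap's; eight of ten gaps move by 0.5 kcal/mol or less; the order that is called at M06-2X/def2-TZVP, in 170 pairs, stands at ωB97M-V/def2-TZVP in 159, is turned round in none and is too close to call in 11; this pair is among those counted. Turning to a further pair of the class, what the gap is at M06-2X/def2-TZVP serves as the estimate at ωB97M-V/def2-TZVP, and 0.5 kcal/mol is what eight of ten keep within; a barrier by itself moves by 0.7 kcal/mol in the median, at least twice as far as a gap (0.2 kcal/mol); what is counted is how the change of level carries through a pair, not the error of either level. With 0.1 kcal/mol, the move of this pair's gap lies within the 0.5 kcal/mol that eight of ten keep; the pair's order holds: the (methoxycarbonyl)methyl member has the lower barrier at M06-2X/def2-TZVP and at ωB97M-V/def2-TZVP.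

How often such an estimate holds was counted on some computed cases of the class; for further cases it may hold less often.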